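One group separates the two alkynes `C[C:4]#[C:7]C(F)(F)F` and `CC[C:7]#[C:4]C`: C7 carries a trifluoromethyl group in the one and an ethyl group in the other. Everything else is shared, including the partner `C/[N+:2]([CH2-:9])=[CH:8]/C`. The reactions as drawn are `C/[N+:2]([CH2-:9])=[CH:8]/C.C[C:4]#[C:7]C(F)(F)F>>C[N:2]1[CH2:9][C:4](C)=[C:7](C(F)(F)F)[C@@H:8]1C` and `C/[N+:2]([CH2-:9])=[CH:8]/C.CC[C:7]#[C:4]C>>CC[C:7]1=[C:4](C)[CH2:9][N:2](C)[C@@H:8]1C`. Two bonds form, C8-C7 and C9-C4, C4-C7 drops from a triple to a double bond, and C8-N2 drops to a single bond, so a ring of five atoms closes: N2, C8, C7, C4, C9. The changed group stands on C7, an atom that gains a bond.

What needs checking before anything is claimed? Does the group touch the barrier at all, and by how much? Does it touch the bond at C7, the other new bond, or both? Where does the charge sit?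

The energies have to be pinned down. Unless the sentence names something else, read every energy as electronic energy at ωB97M-V/def2-TZVP on geometries from B3LYP-D3(BJ)/def2-SVP in the gas phase and every barrier as measured from the separated molecules. In the calculation, going from the trifluoromethyl member to the ethyl member raises the barrier in electronic energy above the separated molecules at ωB97M-V/def2-TZVP//B3LYP-D3(BJ)/def2-SVP in the gas phase by 8.3 kcal/mol, from -3.4 kcal/mol to 4.9 kcal/mol.

A barrier alone says nothing about the structure at the saddle point. What has to be inspected is each transition state, bond by bond. Charges are IAO charges and bond orders are Wiberg bond orders in the IAO basis, at B3LYP-D3(BJ)/def2-SVP. The bond to test is C8-C7, formed at the very atom that holds the changed group. How much of its change has it made? In the optimised structures, the share of its change in bond order that C8-C7 has made at the transition state of the ethyl member, 22%, is larger than that at the transition state of the trifluoromethyl member, 15%. And the other new bond, C9-C4, at the methylene end? Here C9-C4 stands at 17% of its change in bond order at the transition state of the trifluoromethyl member, while C9-C4 stands at 22% of its change in bond order at the transition state of the ethyl member. Does one bond run ahead of the other inside a single member? C9-C4 and C8-C7 are about equally far along at the transition state of the trifluoromethyl member, and C9-C4 and C8-C7 are about equally far along at the transition state of the ethyl member. Where on the path do these saddle points sit? In the calculation, the transition state is early in both members.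

Charge comes next. What sits on C7, the carbon with the group? The charge on C7 at the transition state of the trifluoromethyl member, -0.18 e, is more negative than that at the transition state of the ethyl member, -0.11 e. C8, at the other end of that new bond, needs checking too: the charge on C8 at the transition state of the trifluoromethyl member, -0.12 e, and that at the transition state of the ethyl member, -0.12 e, are about the same.

How does the step end? The calculation has it that the reaction energy in electronic energy between the separate, relaxed molecules of the two sides at ωB97M-V/def2-TZVP//B3LYP-D3(BJ)/def2-SVP in the gas phase for the ethyl member, -83.2 kcal/mol, is higher than that for the trifluoromethyl member, -89.5 kcal/mol. How much of the barrier contrast hangs on the method used for the energies? Computed again, the barrier in electronic energy above the separated molecules at B3LYP-D3(BJ)/def2-SVP in the gas phase for the trifluoromethyl member, -6.6 kcal/mol, is lower than that for the ethyl member, 2.1 kcal/mol.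

One atom remains, C4, the alkyne carbon that bonds to C9. There, the charge on C4 at the transition state of the ethyl member, -0.09 e, is more negative than that at the transition state of the trifluoromethyl member, -0.01 e. Does the charge on C4 at the transition state go along with the barrier here? In this pair the lower barrier in electronic energy above the separated molecules at ωB97M-V/def2-TZVP//B3LYP-D3(BJ)/def2-SVP in the gas phase goes with the less negative charge on C4 at the transition state.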